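I start with the drawn structures. In `N#C[CH-:4][O+:9]=[CH2:6]` the carbon C4 carries a cyano group and a formal negative charge. Next to it sits O9 with a formal positive charge. O9 is doubly bonded to the methylene carbon C6. The other molecule, `C#[CH:7]`, is an alkyne with a hydrogen at each end. C7 holds H7.

Now the product, `C#[C:7][CH2:6][O:9][CH2:4]C#N`. I go through it atom by atom. The former H7 is now on C4, so C4-H7 forms. C7 has given up that hydrogen, so C7-H7 breaks. C7 is now attached to the methylene carbon, so C6-C7 forms. C6-O9 drops to a single bond. The formal charges are gone. The triple bond of the alkyne is still there in the product, and the cyano group is untouched. All of this is written as one step.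

The geometries of the saddle point and of the minima on both sides come from B3LYP-D3(BJ)/def2-SVP. Every other level is a single point on those geometries. How high is the barrier at each level? How many kcal/mol lie between one level's number and that of the geometry's own level?

I need a convention before any number: energies are given in electronic energy at B3LYP-D3(BJ)/def2-SVP in the gas phase, unless something else is named, and a barrier is counted from the separated molecules.

The barriers come next. In the calculation, keeping the structures of the saddle point and of the minima on both sides as B3LYP-D3(BJ)/def2-SVP gave them, the barrier in electronic energy above the separated molecules in the gas phase is 3.5 kcal/mol at B3LYP-D3(BJ)/def2-SVP, 7.4 kcal/mol at B3LYP/def2-SVP and 6.4 kcal/mol at ωB97M-V/def2-TZVP.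

Then the shifts, in the same order of levels. I take the level without the added term as my opening case: set against B3LYP-D3(BJ)/def2-SVP, B3LYP/def2-SVP//B3LYP-D3(BJ)/def2-SVP raises the barrier, counted from the separated molecules, by 3.9 kcal/mol, both in electronic energy in the gas phase. I move on to the remaining level: set against B3LYP-D3(BJ)/def2-SVP, ωB97M-V/def2-TZVP//B3LYP-D3(BJ)/def2-SVP raises the barrier, counted from the separated molecules, by 2.9 kcal/mol, both in electronic energy in the gas phase.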